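`COC(=O)[C@H:1]([CH3:6])[N+:8](C)(C)[O-:2]`

Notes to self on the amine oxide elimination. Bond bookkeeping: H6-O2 forms, H6-C6 breaks, C1-N8 breaks, and C6-C1 rises to a double bond. The whole thing as drawn is `COC(=O)[C@H:1]([CH3:6])[N+:8](C)(C)[O-:2]>>COC(=O)[CH:1]=[CH2:6].C[N:8](C)[OH:2]`.

Reading the reactant `COC(=O)[C@H:1]([CH3:6])[N+:8](C)(C)[O-:2]`: C1 carries the methyl ester group, the methyl carbon C6 and the positively charged nitrogen N8. N8 carries two methyl groups and the negatively charged oxygen O2. H6 is one of the hydrogens on C6. O2 is therefore the atom that picks up H6, and nothing from outside the molecule is needed. What leaves is the hydroxylamine `CN(C)O`, and what remains is the acrylate `C=CC(=O)OC`. The saddle point located for this step has the ester carbonyl group s-trans to the forming C6-C1 double bond. It was optimised, along with the minima on both sides, at B3LYP-D3(BJ)/def2-SVP in the gas phase; all other levels below are single points on those structures.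

Questions I want answered when I come back to this page. How high is the barrier at the level of the geometries? What does each of the other four levels give for it? By how much does each of them differ from the starting value?

Convention before any energy: barriers are counted from the reactant at its lowest located minimum; unless something else is named they are given in electronic energy, in the gas phase, at B3LYP-D3(BJ)/def2-SVP.

Barriers, going through the levels by name: with the saddle point and the minima on both sides kept as optimised at B3LYP-D3(BJ)/def2-SVP, the barrier in electronic energy above the reactant at its lowest located minimum in the gas phase comes to 12.8 kcal/mol at B3LYP-D3(BJ)/def2-SVP, 16.9 kcal/mol at B3LYP/6-31G(d), 24.8 kcal/mol at M06-2X/6-31G(d), 25.2 kcal/mol at M06-2X/def2-TZVP and 18.4 kcal/mol at PBE0-D3(BJ)/def2-TZVP.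

Reaction energies get their own paragraph. For the geometry's own level I have a reaction energy in electronic energy between the separate, relaxed molecules of the two sides at B3LYP-D3(BJ)/def2-SVP in the gas phase that comes to 5.7 kcal/mol. Next on my page stands a reaction energy in electronic energy between the separate, relaxed molecules of the two sides at B3LYP/6-31G(d)//B3LYP-D3(BJ)/def2-SVP in the gas phase that comes to 1.2 kcal/mol. Then there is a reaction energy in electronic energy between the separate, relaxed molecules of the two sides at M06-2X/6-31G(d)//B3LYP-D3(BJ)/def2-SVP in the gas phase that comes to 10.8 kcal/mol. The same name with the other basis set has a reaction energy in electronic energy between the separate, relaxed molecules of the two sides at M06-2X/def2-TZVP//B3LYP-D3(BJ)/def2-SVP in the gas phase that comes to 6.7 kcal/mol. The remaining entry is a reaction energy in electronic energy between the separate, relaxed molecules of the two sides at PBE0-D3(BJ)/def2-TZVP//B3LYP-D3(BJ)/def2-SVP in the gas phase that comes to 7.8 kcal/mol.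

Now the shifts of the barrier against the geometry's own level, same order. To start, going from B3LYP-D3(BJ)/def2-SVP to B3LYP/6-31G(d)//B3LYP-D3(BJ)/def2-SVP, in electronic energy in the gas phase, raises the barrier, counted from the reactant at its lowest located minimum, by 4.1 kcal/mol. Next in line, going from B3LYP-D3(BJ)/def2-SVP to M06-2X/6-31G(d)//B3LYP-D3(BJ)/def2-SVP, in electronic energy in the gas phase, raises the barrier, counted from the reactant at its lowest located minimum, by 12.1 kcal/mol. Then, going from B3LYP-D3(BJ)/def2-SVP to M06-2X/def2-TZVP//B3LYP-D3(BJ)/def2-SVP, in electronic energy in the gas phase, raises the barrier, counted from the reactant at its lowest located minimum, by 12.4 kcal/mol. To close the list, going from B3LYP-D3(BJ)/def2-SVP to PBE0-D3(BJ)/def2-TZVP//B3LYP-D3(BJ)/def2-SVP, in electronic energy in the gas phase, raises the barrier, counted from the reactant at its lowest located minimum, by 5.6 kcal/mol.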